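The forecaster could see the two drawn structures, the list of bonds that change and the method to be used; it could see no energy, no distance and no geometry from the calculation. The starting material is `C=C(C=C(N)N)C(=O)O`, an open chain carrying a carboxylic acid group and a carbon with two amino groups. The product is `[H]/N=C(\N)C1C(=C)C1(O)O`, a three-membered carbon ring with an exocyclic methylene, two hydroxyl groups on one ring carbon and an imine side arm. With the labels in place the step reads `C=C([C:1](O)=[O:2])[CH:4]=[C:3](N)[NH2:6]>>[H]/[N:6]=[C:3](\N)[CH:4]1C(=C)[C:1]1(O)[OH:2]`. Three bonds are made or lost as drawn. C1-C4 forms and makes the small ring. O2-H6 forms, and N6-H6 breaks. The six atoms O2, C1, C4, C3, N6 and H6 make up the ring of reacting atoms at the transition state.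

From these structures the forecaster reasoned that the hydrogen shift and the ring closure could be coupled in a single event. It reasoned that loss of the hydrogen from N6 would push electron density through C3 onto C4, and that C4 would then attack C1. The forecaster thought that the oxygen taking up the hydrogen would make C1 the stronger acceptor. The forecaster argued that the product should lie above the starting material, since the conjugated chain would be given up for a small ring with two hydroxyl groups on one carbon. It therefore expected a transition state that looks like the product, with the carbon-carbon bond already partly made. It also expected the hydrogen to sit closer to oxygen than to nitrogen. The forecaster judged that bending the two carbons toward each other would be geometrically demanding, and that this should add to the height of the barrier.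

Now the geometry of the saddle point. For the ring-closing bond the calculation gives C1-C4 measuring 1.84 Å at the transition state; the forecast of 2.00 Å for C1-C4 was 0.16 Å too long. At the other end of the path the calculation gives C1-C4 measuring 1.59 Å at the product end of the path. For the hydrogen on its way to oxygen it gives O2-H6 measuring 1.07 Å at the transition state; the forecast of 1.25 Å for O2-H6 was 0.18 Å too long. The bond that the hydrogen leaves appears as N6-H6 measuring 1.47 Å.

The next question is how far each bond has come, and that needs a definition: charges are IAO charges and bond orders are Wiberg bond orders in the IAO basis, at B3LYP-D3(BJ)/def2-SVP. By that count, C1-C4 has made 69% of its change in bond order at the transition state. For the hydrogen, O2-H6 has made 79% of its change in bond order, and N6-H6 has made 79% of its change in bond order. Over all three, on average the three forming and breaking bonds stand at 75% of their change in bond order. On the look of the transition state: the blind forecast that the transition state would be late holds: the saddle point is late.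

What remains is the height of the climb. A word on the convention: barriers are counted from the minimum at the reactant end of the path; unless something else is named they are given in electronic energy, in the gas phase, at ωB97M-V/def2-TZVP//B3LYP-D3(BJ)/def2-SVP. Between starting material and product the calculation gives a 40.2 kcal/mol reaction energy in electronic energy between the minima at the two ends of the path at ωB97M-V/def2-TZVP//B3LYP-D3(BJ)/def2-SVP in the gas phase. For the climb itself it gives a 45.4 kcal/mol barrier in electronic energy above the minimum at the reactant end of the path at ωB97M-V/def2-TZVP//B3LYP-D3(BJ)/def2-SVP in the gas phase; the blind forecast of 52.0 kcal/mol for the barrier in electronic energy above the minimum at the reactant end of the path at ωB97M-V/def2-TZVP//B3LYP-D3(BJ)/def2-SVP in the gas phase was 6.6 kcal/mol too high.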